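`C[C:8](N)=[O:7].C[C:1](=O)[O:3]O`

Bonds to make: O3-C8 forms and C1-O7 forms. Bond to lose: C1-O3 breaks. I write that down and commit to it.

Now the partners. One reactant is `C[C:8](N)=[O:7]`. Here C8 carries a methyl group and an amino group, and it is drawn with a double bond to O7. The other reactant is `C[C:1](=O)[O:3]O`. Here C1 carries a methyl group and a carbonyl oxygen, and O3 links C1 to a hydroxyl oxygen. The product is `C[C:1](=O)[O:7][C@:8](C)(N)[O:3]O`, one molecule. In it the acetyl carbon C1 is attached to O7, and the hydroperoxy group sits on C8 through O3. C8-O7 drops to a single bond.

So the acetyl group and the hydroperoxy group add across the amide carbonyl. The reacting atoms are C1, O3, C8 and O7. At the transition state they form a ring of four atoms.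

My questions. How long are the three forming and breaking bonds at the saddle point? Which of the two new bonds has come further there? How much of the carbonyl is left? How high is the climb?

The RGD1 data set reports no path followed from this saddle point at a DFT level; it assigned the saddle point to this reaction with a trained classifier. The saddle point and the energies are the set's: electronic energies at B3LYP-D3/TZVP in the gas phase, each side as the set optimised it, each molecule on its own. Ours, at B3LYP-D3(BJ)/def2-SVP on the set's geometries, are the bond orders (Wiberg, IAO basis) and the IAO charges.

I take the distances as a set. The optimised saddle point shows 2.03 Å for O3-C8 and 1.58 Å for C1-O7 and 1.79 Å for C1-O3 at the transition state. Next I compare the two new bonds by their bond orders: the bond order of O3-C8 at the transition state, 0.28, is smaller than that of C1-O7, 0.65. In shares of change, O3-C8 has made 27% of its change in bond order at the transition state, and C1-O7 has made 56% of its change in bond order. Now I set the breaking bond beside the acyl-side forming bond: C1-O7 and C1-O3 are about equally far along at the transition state. For the carbonyl I find a C8-O7 bond order of 1.15 at the transition state. Where does this picture sit between the two sides? On that count, the saddle point is central.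

Now the energies. The four-membered arrangement comes with a barrier of 35.3 kcal/mol above the separate reactants. Setting the two sides against each other, the calculation gives a reaction energy of 6.6 kcal/mol. For the way back I note a 28.7 kcal/mol reverse barrier above the product.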